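`C/[N:5]=[N+:3](\C)[N-:8]C(=O)C(F)(F)F.COC(=O)O[CH:9]=[CH2:1]`

Ring of atoms where the bonds change, for later me: N5, N3 and N8 from one molecule, C9 and C1 from the other, five atoms at the saddle point, exo, in `C/[N:5]=[N+:3](\C)[N-:8]C(=O)C(F)(F)F.COC(=O)O[CH:9]=[CH2:1]>>COC(=O)O[C@@H:9]1[N:8](C(=O)C(F)(F)F)[N:3](C)[N:5](C)[CH2:1]1`. As drawn, from left to right, this step is a 1,3-dipolar cycloaddition of an azimine to an alkene. The left molecule is a chain of three nitrogens. N5 carries a methyl group and is double-bonded to N3. N3 carries a methyl group of its own and the formal plus charge. N8 carries the formal minus charge and a trifluoroacetyl group, bound through its carbonyl carbon. The right molecule is a methyl carbonate on a vinyl group. C9 is the alkene carbon with one hydrogen and the oxygen of the methoxycarbonyloxy group; C1 is the methylene end; a double bond joins the two. Reading the two sides of the arrow against each other, the ends of the nitrogen chain pair with the ends of the alkene: N5 with C1, N8 with C9. N5-C1 forms and N8-C9 forms, in the same step. N5-N3 drops to a single bond. C1-C9 drops to a single bond. New in the product is a saturated ring of three nitrogens and two carbons, drawn with no formal charges, and C9 is now a stereocentre, with one configuration drawn. In this class two molecules meet at the saddle point; its barriers here are measured from the separated molecules, at B3LYP-D3(BJ)/def2-SVP, on that level's own geometries and harmonic frequencies, each gas ideal at 1 atm, 298.15 K. The Gibbs free energy of activation is the electronic barrier plus the changes in zero-point energy and thermal enthalpy, plus the entropy term, which is minus the temperature times the change in entropy. In free energy the barrier of this step reads 19.5 kcal/mol, in electronic energy 4.0 kcal/mol: they differ by the correction, +15.5 kcal/mol. The entropy term alone comes to +15.0 kcal/mol: at the saddle point two molecules move as one unit, and free motion has turned into vibration. Four in five of 198 counted steps of the class show a correction from +14.1 kcal/mol to +16.4 kcal/mol, median +15.4 kcal/mol; this step's correction lies inside that range. On a further step of the class add 15.4 kcal/mol to the electronic barrier and keep a margin of 1.3 kcal/mol: that held in at least four of five counted steps. Here: 19.4 kcal/mol by the sum, 19.5 kcal/mol by the calculation: 0.1 kcal/mol apart, inside the margin. B3LYP-D3(BJ)/def2-SVP puts this step's electronic barrier too low: on the same geometries ωB97M-V/def2-TZVP gives 11.9 kcal/mol.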